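In the step `C[c:3]1[n:7][n:11][cH:5][n:2][n:9]1.C[Si](C)(C)C[C:4]#[CH:10]>>C[Si](C)(C)C[C:4]1=[CH:10][C@@H:5]2[N:11]=[N:7][C@@:3]1(C)[N:9]=[N:2]2`, which bonds are made, which are lost, and what sits at the reacting atoms?

As drawn, from left to right, this step is a Diels-Alder reaction of an azine with an alkyne.

C3-C4 and C5-C10 are the two new bonds, and no bond breaks. C4-C10, a triple bond in the alkyne, is a double bond in the product. In the azine ring, C3-N7, C3-N9, N2-C5 and N11-C5 each drop to a single bond, while N7-N11 and N9-N2 each rise to a double bond.

Two molecules stand on the left. The azine is a tetrazine, a six-membered ring of four nitrogens and two carbons. Two nitrogens separate C3 from C5 on each side of that ring; C3 carries a methyl group and C5 a hydrogen. The alkyne has a hydrogen on C10, and C4 carries a methylene group that ends in a trimethylsilyl group.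

One molecule stands on the right: a bicycle with C3 and C5 as its bridgeheads, linked by three two-atom bridges, namely C4 and C10, N7 and N11, N9 and N2. The methylene-bearing C4 is bonded to the methyl-bearing C3, and the hydrogen-bearing C10 to the hydrogen-bearing C5.

Reaction energies are differences between the separate, relaxed molecules of the two sides; the comparison is of electronic energies in the gas phase; the geometries come from B3LYP-D3(BJ)/def2-SVP and stay the same at both levels.

This step's reaction energy is -28.8 kcal/mol at B3LYP/def2-SVP and -40.1 kcal/mol at B3LYP-D3(BJ)/def2-SVP: a shift of -11.3 kcal/mol.

In this class, with 182 steps counted, the same change of level shifts the reaction energy by -8.8 kcal/mol in the median, by -11.0 kcal/mol to -6.9 kcal/mol in eight of ten; this step is among those counted and lies under that span.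

With a further step of this class in hand, the estimate of the reaction energy at B3LYP-D3(BJ)/def2-SVP is the value at B3LYP/def2-SVP less 8.8 kcal/mol, allowing 2.2 kcal/mol (how far that span reaches from its median); the margin is on the shift between the two levels alone, not on how accurate either level is.

Applied to this step, the rule turns -28.8 kcal/mol into -37.6 kcal/mol (less 8.8 kcal/mol), against -40.1 kcal/mol at B3LYP-D3(BJ)/def2-SVP; the two values lie 2.5 kcal/mol apart, outside the margin; the rule aside, 11.3 kcal/mol separates the value at B3LYP/def2-SVP from the value at B3LYP-D3(BJ)/def2-SVP.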